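`CS[C:9](=[S:5])[O:7][c:8]1ccc(-c2ccc(Br)cc2)cc1`

The bonds to settle are C8-S5 and C8-O7, in this reaction: `CS[C:9](=[S:5])[O:7][c:8]1ccc(-c2ccc(Br)cc2)cc1>>CS[C:9]([S:5][c:8]1ccc(-c2ccc(Br)cc2)cc1)=[O:7]`.

As drawn, from left to right, this step is a 1,3 shift of an aryl group from oxygen to sulfur in O-aryl thiono compounds.

What is the molecule on the left? Its centre is C9, a carbon with three partners: S5 through a double bond, O7 through a single bond, and a second, unlabelled sulfur that carries a methyl group. O7 joins C9 to C8, a carbon of a benzene ring. Para to C8, that ring bears a second benzene ring, and this second ring has a bromine atom para to the link between the rings.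

What is the molecule on the right? Here C9 is bound to O7 through a double bond and to S5 through a single bond, with the methyl-bearing sulfur as its third partner. S5 joins C9 to the ring at C8.

Which bonds are new and which are gone? C8-S5 is the new bond, and C8-O7 is lost: C8 passes from O7 to S5. O7-C9 rises to a double bond. C9-S5 drops to a single bond.

What sits at the reacting atoms? C8 is a ring carbon, and each of its two ring neighbours carries a hydrogen. On the left, S5 has C9 as its one partner. On the right, O7 has C9 as its one partner.

Reaction energies are differences between the reactant and the product, each at its lowest located minimum; both levels are run on one set of geometries, from B3LYP-D3(BJ)/def2-SVP; electronic energies in the gas phase are used throughout. This step's reaction energy is -13.5 kcal/mol at B3LYP-D3(BJ)/def2-SVP and -15.9 kcal/mol at B3LYP-D3(BJ)/def2-TZVP, a shift of -2.4 kcal/mol. Over 253 counted steps of this class, shifts run from -2.9 kcal/mol to -2.2 kcal/mol in eight cases of ten, with a median of -2.4 kcal/mol; this step is among those counted and lies inside that span. On a further step of the class, the estimate of the reaction energy at B3LYP-D3(BJ)/def2-TZVP is the value at B3LYP-D3(BJ)/def2-SVP less 2.4 kcal/mol, usually to within 0.5 kcal/mol, as far as that span reaches from the median; such a margin covers the move from one level to the other and says nothing of the error left at the second. Worked on this step, -13.5 kcal/mol less 2.4 kcal/mol makes -15.9 kcal/mol: the value at B3LYP-D3(BJ)/def2-TZVP, to the tenth; if the 2.4 kcal/mol is left out, the gap comes to 2.4 kcal/mol.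

How often such an estimate holds was counted on some computed cases of the class; for further cases it may hold less often.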